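Seeing a three-atom dipole and an alkene side by side, the forecaster thought of a single ring-closing addition. The drawn structures allow that reading. The dipole is `[CH2:1]=[O+:5][O-:3]`, a methylene carbon C1 doubly bonded to O5, which bears a formal positive charge and carries the formally negative O3. The alkene is `[CH2:7]=[C:4](F)C=O`, in which C4 bears a fluorine and a formyl group and C7 is a methylene end. In the product `O=C[C:4]1(F)[CH2:1][O:5][O:3][CH2:7]1` two new bonds appear: C1-C4 forms and O3-C7 forms. The ring of the product has five members, two of them the adjacent oxygens. C4 ends up bonded to four non-hydrogen atoms.

The forecaster reasoned that the dipole would be very reactive, and it thought that the saddle point should therefore lie close to the starting materials. It argued that the formyl group should draw electron density away from C7. The fluorine, in the forecaster's view, would add to that pull, and it would make C4 the less inviting site for an oxygen, but this view of the fluorine is probably mistaken, since it withdraws mainly from C4 and donates π density to C7. The forecaster judged O3 to be the nucleophilic end of the dipole, so it expected the O3-C7 contact to be the tighter of the two. The bond to C4 was expected to stay long, since the forecaster pictured that carbon as becoming quaternary. For the barrier, the forecaster expected a low value, and it assumed that the cost would come chiefly from bringing two molecules together.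

The calculated transition state is of the exo kind, with the formyl group s-cis to the reacting C4-C7 double bond. For naming the fragments, partner A is `[CH2:1]=[O+:5][O-:3]`, which bears C1, O3 and O5, and partner B is `[CH2:7]=[C:4](F)C=O`, which bears C4 and C7. At the carbon-carbon contact the optimised saddle point has a C1-C4 distance of 2.57 Å at the transition state, against a C1-C4 distance of 1.53 Å at the product end of the path. The blind forecast of 2.50 Å for C1-C4 at the transition state is 0.07 Å shorter than the calculated value and counts as a hit. The oxygen-carbon contact comes next: the geometry shows an O3-C7 distance of 2.25 Å, and the ring once closed has an O3-C7 distance of 1.41 Å at the product end of the path. On this second separation, the blind forecast of 2.05 Å for O3-C7 at the transition state is 0.20 Å shorter than the calculated value.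

How far have the bonds come at this point? A convention is needed here: by bond order is meant the Wiberg bond order in the IAO basis, by charge the IAO charge, at B3LYP-D3(BJ)/def2-SVP. In the calculation, C1-C4 has made 13% of its change in bond order at the transition state, and O3-C7 has made 18% of its change in bond order. For the two other bonds that change, the analysis yields a C1-O5 bond order of 1.47 and a C4-C7 bond order of 1.59. Averaged over the new bonds, the two forming bonds have made 16% of their change in bond order on average. As to the place of the saddle point along the path, the blind forecast that the transition state would be early holds: the transition state is early.

The energies remain, and they too need a convention: unless something else is named, an energy here is a free energy (low modes after Grimme, 1 atm) at PBE0-D3(BJ)/def2-TZVP on geometries from B3LYP-D3(BJ)/def2-SVP in the gas phase, and a barrier is counted from the separated molecules. A decomposition of the saddle point into its fragments is available, and the 2.2 kcal/mol of electronic energy to distort partner A, the 2.3 kcal/mol of electronic energy to distort partner B and the electronic interaction energy of -11.5 kcal/mol between them add up to the barrier of -7.0 kcal/mol in electronic energy above the separated molecules at B3LYP-D3(BJ)/def2-SVP in the gas phase. For the ring closure as a whole the computed result is a -49.8 kcal/mol reaction energy in free energy (low modes after Grimme, 1 atm) between the separate, relaxed molecules of the two sides at PBE0-D3(BJ)/def2-TZVP//B3LYP-D3(BJ)/def2-SVP in the gas phase. The climb itself comes out as an 8.3 kcal/mol barrier in free energy (low modes after Grimme, 1 atm) above the separated molecules at PBE0-D3(BJ)/def2-TZVP//B3LYP-D3(BJ)/def2-SVP in the gas phase. The blind forecast of 8.5 kcal/mol for the barrier in free energy (low modes after Grimme, 1 atm) above the separated molecules at PBE0-D3(BJ)/def2-TZVP//B3LYP-D3(BJ)/def2-SVP in the gas phase lies 0.2 kcal/mol over the calculated value and counts as a hit.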